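Start from the drawing, with the groups on and next to the reacting atoms: `C/[N:2]=[CH:8]\N.[H]/N=[CH:1]\[O:9]N>>[H]/N=[CH:1]\[N:2](C)[CH:8](N)[O:9]N`. A carbon-nitrogen bond forms, a carbon-oxygen bond forms, a carbon-oxygen bond breaks and a carbon-nitrogen double bond becomes a single bond: this step and the other members of its class, steps that start from two molecules, taken from a public data set and computed anew, share this pattern of bonds. In the steps of one class the same bonds change and the same ones share an atom; the members have at most 10 non-hydrogen atoms. One partner is a formamidine: N2 carries a methyl group and is double-bonded to C8, and C8 carries one hydrogen and an amino group. The other partner is built round C1, which carries one hydrogen, a double bond to an imino nitrogen and a single bond to O9. O9 has an amino group as its second neighbour. Both partners are neutral and open-chain as drawn. Now the bonds. C1-O9 breaks. N2-C1 forms, joining the imino carbon to the nitrogen that bears the methyl group. C8-O9 forms, joining the formamidine carbon to the oxygen. C8-N2 drops to a single bond. The reacting atoms N2, C1, O9 and C8 make a ring of four atoms at the saddle point. In the product, N2 bears three carbons: the methyl carbon, C1 and C8. C8 bears N2, O9, its amino group and one hydrogen, and O9 links C8 to the amino nitrogen. Electronic energies in the gas phase, barriers from the separated molecules; both levels on geometries from B3LYP-D3(BJ)/def2-SVP. The barrier of this step: 40.0 kcal/mol at B3LYP/def2-SVP; 34.5 kcal/mol at B3LYP-D3(BJ)/def2-SVP; the move, -5.5 kcal/mol. The class's own record, 70 steps computed alike: a median move of -5.7 kcal/mol, eight of ten from -7.2 kcal/mol to -4.4 kcal/mol: this step lies inside that span. An estimate for a next step of the class computed alike: its barrier at B3LYP/def2-SVP and the class's median on top, 1.5 kcal/mol either way, for the barrier at B3LYP-D3(BJ)/def2-SVP; eight of ten or more of the counted steps bear that out. Left as it stands, this step's 40.0 kcal/mol at B3LYP/def2-SVP lies 5.5 kcal/mol from its barrier at B3LYP-D3(BJ)/def2-SVP; the class's median added gives a sum of 34.3 kcal/mol, 0.2 kcal/mol away: within the allowance. The 70 steps counted include this step.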